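The question: which bonds change in `CC(=O)[C:1](C)=[N+:5]=[N-:6].CC[CH:2]=[S:4]>>CC[C@H:2]1[N:6]=[N:5][C@:1](C)(C(C)=O)[S:4]1`, how far has each come at the transition state, and how high is the barrier?

The ring in which the bonds change has five atoms, C1, N5, N6, C2 and S4 in that order, and it is the ring of the product. The step drawn here, read from left to right, is a 1,3-dipolar cycloaddition of a diazo compound to a thiocarbonyl group. Partner A is `CC(=O)[C:1](C)=[N+:5]=[N-:6]`, which bears C1, N5 and N6, and partner B is `CC[CH:2]=[S:4]`, which bears C2 and S4. C1 carries a methyl group and an acetyl group, and C2 carries an ethyl group and a hydrogen. In the drawing, N5 bears a formal plus charge and N6 a formal minus charge. Two bonds form, C1-S4 and N6-C2. C1-N5 drops to a single bond, and S4-C2 drops to a single bond. N5-N6 is drawn double on both sides.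

How long are the new bonds at the transition state? The optimised structure has a single imaginary frequency of 334i cm-1 and 2.48 Å for C1-S4 and 2.13 Å for N6-C2 at the transition state. Set beside these stand C1-S4 measuring 1.86 Å at the product end of the path and N6-C2 measuring 1.47 Å.

For the progress of the bonds, the charges are IAO charges and the bond orders are of Wiberg's kind, in the IAO basis, at B3LYP-D3(BJ)/def2-SVP. Which of the two new bonds has come further? C1-S4 has made 33% of its change in bond order at the transition state, and N6-C2 has made 37% of its change in bond order. At the transition state, N6-C2 and C1-S4 are about equally far along, with a synchronicity of 0.94 at the transition state. The drawn double bonds stand at a C1-N5 bond order of 1.28 at the transition state, an S4-C2 bond order of 1.51 and an N5-N6 bond order of 2.26. Where between reactant and product does this point lie? This is an early transition state, and on average the two forming bonds stand at 35% of their change in bond order at the transition state. Does an intermediate lie on the way to the product? The path runs in one stage.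

Now the energies. Here the level is ωB97M-V/def2-TZVP//B3LYP-D3(BJ)/def2-SVP in the gas phase, energies are told in electronic energy and a barrier is measured from the complex of the two partners, save where something else is named. What does it cost to bend each partner into shape? The electronic distortion energy of partner B at B3LYP-D3(BJ)/def2-SVP in the gas phase, 6.5 kcal/mol, is smaller than that of partner A, 18.7 kcal/mol. Against this cost stands an electronic interaction energy of -21.5 kcal/mol between the two distorted partners at the transition state at B3LYP-D3(BJ)/def2-SVP in the gas phase. Which pair of frontier orbitals offers the route for the electrons? The gap from the HOMO of partner A to the LUMO of partner B at B3LYP-D3(BJ)/def2-SVP, 4.3 eV, and the gap from the HOMO of partner B to the LUMO of partner A at B3LYP-D3(BJ)/def2-SVP, 4.2 eV, are about the same.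

How high is the barrier? The calculation gives a barrier that comes to 12.7 kcal/mol in electronic energy above the complex of the two partners at ωB97M-V/def2-TZVP//B3LYP-D3(BJ)/def2-SVP in the gas phase. Where does the step end? It ends with a reaction energy of -24.5 kcal/mol in electronic energy between the minima at the two ends of the path at ωB97M-V/def2-TZVP//B3LYP-D3(BJ)/def2-SVP in the gas phase.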